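Look at the groups on the reacting atoms as you read this step: `C/[C:3](O)=[C:1](/C)[C@H:6](N)[OH:5]>>C[C:3](O)([OH:5])/[C:1](C)=[CH:6]/N`. A carbon-oxygen bond forms, a carbon-oxygen bond breaks, a carbon-carbon single bond becomes a double bond and a carbon-carbon double bond becomes a single bond: this pattern the step shares with the other members of its class, steps that start from one molecule, all from two public data sets, all recomputed alike. The class takes in which changing bonds share an atom and leaves out all else in a structure; in size the members go up to 10 non-hydrogen atoms. What does each reacting atom carry in the reactant? C6 is a saturated stereocentre: it bears one hydrogen, an amino group and the hydroxyl group of O5, and it is bonded to C1. C1 bears a methyl group and is double-bonded to C3. C3 bears a methyl group and a hydroxyl group of its own, and that end of the reactant is an enol. And where does O5 go? It moves from C6 to C3: C3-O5 forms and C6-O5 breaks. Between those two carbons, C3-C1 drops to a single bond and C6-C1 rises to a double bond. What is new in the product, `C/[C:1](=[CH:6]\N)[C:3](C)(O)[OH:5]`? C3 is now a saturated carbon with two hydroxyl groups, and C6 bears the amino group and one hydrogen on the new double bond to C1, which makes that end an enamine. The stereocentre at C6 is gone, and the new double bond is drawn with a fixed geometry. What shape do the reacting atoms take at the saddle point? C3, C1, C6 and O5 form a ring of four atoms. Geometries from B3LYP-D3(BJ)/def2-SVP; on them electronic energies in the gas phase, barriers from the minimum at the reactant end of the path. This step's barrier is 48.9 kcal/mol at B3LYP/def2-SVP and 48.0 kcal/mol at B3LYP-D3(BJ)/def2-SVP: it moves by -0.9 kcal/mol. Among the 302 steps of its class computed alike the median move is -0.4 kcal/mol; between -1.1 kcal/mol and +0.2 kcal/mol lie eight of ten: this step lies inside that span. In the median the class hardly moves, by -0.4 kcal/mol: what matters is the allowance; take the barrier at B3LYP/def2-SVP of a next step computed alike and add the median of its class; the barrier at B3LYP-D3(BJ)/def2-SVP should lie within 0.7 kcal/mol of that: the sum lay that near in eight of ten or more of the steps counted. With nothing added this step's barrier at B3LYP/def2-SVP lies 0.9 kcal/mol from the one at B3LYP-D3(BJ)/def2-SVP; the class's median brings it to 48.5 kcal/mol, which is 0.5 kcal/mol off: within the allowance. The 302 steps counted include this step.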